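Which bonds have to be made and broken in `CC(C)C[S@@H+:2][Si-:1](C)C>>CC(C)C[S:2][SiH:1](C)C`? As drawn, from left to right, this step is a shift of a hydrogen from sulfur to silicon in the Lewis adduct of a silylene with a single thiol molecule, the second half of the insertion into the S-H bond, computed in the gas phase. You have one bond to make, Si1-H2, and one to break, S2-H2. What does the reactant look like at its reacting atoms? S2 carries a formal plus charge and three partners: H2, Si1 and the methylene carbon of an isobutyl group. The reactant is drawn with a defined configuration at S2, and the product has no stereocentre there. Si1 carries a formal minus charge and three partners too: S2 and two methyl groups. And the product? Its atoms carry no formal charges. S2 has two partners, Si1 and that methylene carbon. Si1 has four: S2, two methyl groups and the former H2. As its zero a barrier has the reactant at its lowest located minimum; every structure stays as optimised in the gas phase; a solvent model changes the energy alone; barriers are told in electronic energy, at B3LYP-D3(BJ)/def2-SVP. The barrier of this step is 10.5 kcal/mol in the gas phase, 12.2 kcal/mol in a conductor-like polarizable continuum model of toluene: the change of medium shifts the barrier by +1.7 kcal/mol. Across the 141 steps counted in this class, the shifts centre on a median of +2.0 kcal/mol, with eight of ten inside +1.5 kcal/mol to +2.4 kcal/mol; this step is not one of the counted; it lies within that span. With a further step of the class in view, the class's rule gives that step's barrier in the conductor-like model of toluene as the one in the gas phase plus 2.0 kcal/mol, the margin being 0.5 kcal/mol, the farthest that the span runs from its median; such a margin leaves the continuum model's own error aside. Taking this step as the case, 10.5 kcal/mol plus 2.0 kcal/mol is 12.5 kcal/mol, beside 12.2 kcal/mol computed in the conductor-like model of toluene, so that 0.3 kcal/mol lies between the two, inside the margin; had nothing been added, 1.7 kcal/mol would lie between the two.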